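A: Start with the groups next to the metal in this step: `[Ni:2]([Br:6])([CH2:1][CH2:3]c1cc(Cl)cc(/C(=N/Nc2ccccc2)Cl)c1)<-[C:5]1N(C=CN1C(C)C)C(C)C>>[NiH:2]<-1(<-[C:5]2N(C=CN2C(C)C)C(C)C)(<-[CH:3](c2cc(cc(Cl)c2)/C(Cl)=N/Nc2ccccc2)=[CH2:1]1)[Br:6]`. Which ones sit on the nickel at the start?

B: At the start Ni2 bears a diisopropyl imidazolylidene carbene and bromide. The remaining group on Ni2 is an alkyl chain, bonded through C1. C1 bonds to C3, and C3 carries H3 together with an aryl ring.

A: What hangs on that ring?

B: A chlorine and a hydrazonoyl chloride side chain, whose far nitrogen carries a phenyl ring. Both stay on the ring from the start to the end of the drawing. The source of the coordinates and energies is OrbMol v2, a neural network potential.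

A: Which atoms move, then, and what kind of step is this?

B: In kind, the step is a beta-hydride elimination at nickel. As the drawing has it, Ni2-H3 forms, and C3-H3 breaks; C3 joins Ni2 as part of the bound alkene.

A: At the end of the drawing, what do the marks beside C5, C3 and C1 say?

B: Arrows in the drawing mark ligand atoms that lend electrons to the metal, and neighbouring carbons with arrows are held side-on as one unit.

A: What does the drawing of the start leave open about H3?

B: The drawing leaves it out, but at the start H3 and C3 are already held by Ni2, an agostic contact.

A: And what does it leave open about the electrons on the nickel, and about the order of the groups around it?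

B: The complex was taken as a singlet throughout. At the start C1 stands across Ni2 from C5, at the end the former H3 from Br6; rearranged forms were left out.

A: Let us walk through the shape. How does H3 travel from C3 to Ni2?

B: Ni2-H3 is 1.62 Å before the step, 1.45 Å at the transition state and 1.45 Å after the step. C3-H3 is 1.22 Å before the step. No length is given for C3-H3 in the transition state, where the method is less sure.

A: And the carbon framework that becomes the alkene?

B: Ni2-C3 is 2.12 Å before the step. Ni2-C1 is 1.89 Å before the step and 2.00 Å at the transition state. C1-C3 passes from 1.48 Å through 1.40 Å in the transition structure to 1.36 Å.

A: What do the carbene and the bromide do meanwhile?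

B: Ni2-C5 goes from 1.96 Å before the step to 1.90 Å in the transition structure and to 1.86 Å after the step. At the saddle point Ni2-Br6 measures 2.36 Å; it is 2.30 Å before the step and 2.39 Å after the step.

A: Now the energies. What stands behind them?

B: OrbMol v2 approximates ωB97M-V/def2-TZVPD, and a small network taught at this level on like steps corrected the electronic energies. Electronic energies include no zero-point energy, and a hydrogen moves in this step.

A: Where do we count from?

B: Barriers are counted from the starting minimum, in gas-phase electronic energy. The step crosses a barrier of 2.4 kcal/mol. The barrier is that of a single initial conformer. The step ends 1.0 kcal/mol above its start.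

A: How far can we trust the pair of barriers?

B: In one direction, forward or back, the barrier lies near the error of the method.

A: And what lies outside this walk?

B: This is a single step of the cycle, from a complex treated as formed.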